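On seeing the structures, the forecaster thought of a shift of one hydrogen across a three-carbon chain. The reactant is `[H]/N=[CH:1]/[C:5](N)=[CH:4]\C` and the product is `C[CH2:4][C:5](N)=[C:1]=N`.

What do the drawings alone require? H1 sits on the imine carbon C1. It ends on C4, the alkene carbon that carries the methyl group. C5, which bears the amino group, lies between the two. C1-H1 breaks and C4-H1 forms. C5-C1 rises to a double bond, and C5-C4 drops to a single bond. The double bond from C1 to its nitrogen stays as drawn, so C1 ends with two double bonds. The reacting atoms C1, C5, C4 and H1 form a ring of four atoms at the transition state.

How high would the climb be? The forecaster reasoned that a hydrogen bridging two carbons one atom apart would find poor overlap in so small a ring. It reasoned that orbital symmetry would also stand against such a shift on one side of the chain. The forecaster thought that the amino group and the imine nitrogen should lend the transition state some polar character, and that this should take something off the barrier of a pure hydrocarbon.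

Where on the path would the saddle point lie? The forecaster judged the conjugated reactant to be the stabler end of the path. It reasoned that the transition state should therefore look like the product. The forming bond to H1 was expected to be the shorter of the two, and both were expected to be stretched beyond an ordinary bond from carbon to hydrogen.

Now the geometry of the calculation. The starting point is C1-H1 measuring 1.10 Å at the reactant end of the path, and the end point is C4-H1 measuring 1.10 Å at the product end of the path. At the optimised saddle point the forming bond appears as C4-H1 measuring 1.48 Å at the transition state. On this distance, the forecast of 1.40 Å for C4-H1 came out 0.08 Å too short, which counts as a hit.

What of the bond that is being given up? The same structure has C1-H1 measuring 1.44 Å. The forecast of 1.46 Å for C1-H1 came out 0.02 Å too long, which counts as a hit.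

How does the hydrogen travel between these two ends? In the calculation the path has a single stage, and along the path C1-H1 and C4-H1 change together.

How far have the bonds come at the saddle point? A convention is needed for that question: bond orders are Wiberg bond orders in the IAO basis and charges are IAO charges, at B3LYP-D3(BJ)/def2-SVP. The hydrogen is tied to the two carbons by a C4-H1 bond order of 0.43 at the transition state and a C1-H1 bond order of 0.46. In terms of progress, C4-H1 stands at 46% of its change in bond order, and C1-H1 stands at 51% of its change in bond order. The carbon chain under the hydrogen shows a C5-C1 bond order of 1.34 and a C5-C4 bond order of 1.23. The changes are further described by a synchronicity of 0.94 at the transition state. For the two bonds to H1, on average the two forming and breaking bonds stand at 48% of their change in bond order at the transition state. As to the place of the saddle point on the path, the blind forecast that the transition state would be late does not hold: the saddle point is central.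

What does the migrating hydrogen carry with it? The calculation has H1 with a charge of 0.11 e at the reactant end of the path and then H1 with a charge of 0.09 e at the transition state.

What does the passage cost? For the energies, barriers are counted from the minimum at the reactant end of the path; unless something else is named they are given in electronic energy, in the gas phase, at M06-2X/def2-TZVP//B3LYP-D3(BJ)/def2-SVP. The two ends of the path are separated by a reaction energy of 14.9 kcal/mol in electronic energy between the minima at the two ends of the path at M06-2X/def2-TZVP//B3LYP-D3(BJ)/def2-SVP in the gas phase. The climb to the four-membered ring comes out as a barrier of 76.2 kcal/mol in electronic energy above the minimum at the reactant end of the path at M06-2X/def2-TZVP//B3LYP-D3(BJ)/def2-SVP in the gas phase. Against that number, the blind forecast of 68.0 kcal/mol for the barrier in electronic energy above the minimum at the reactant end of the path at M06-2X/def2-TZVP//B3LYP-D3(BJ)/def2-SVP in the gas phase came out 8.2 kcal/mol too low.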